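In `Cl[C:8]([CH:5]=[CH2:1])=[CH2:4].c1coc([C:7](c2ccco2)=[S:9])c1>>Cl[C:8]1=[CH:5][CH2:1][S:9][C:7](c2ccco2)(c2ccco2)[CH2:4]1`, chlorine stands on C8, directly beside the reacting methylene carbon C4, and two furan rings stand on the reacting carbon C7, whose double-bond partner is S9. As drawn, from left to right, this step is a hetero-Diels-Alder reaction of a diene with a thiocarbonyl compound. The diene `[CH2:1]=[CH:5][C:8](=[CH2:4])Cl` is a chain of four carbons in the order C4, C8, C5, C1, with double bonds at C4-C8 and C5-C1 and a single bond at C8-C5. C4 and C1 are its methylene ends, each with two hydrogens; C5 carries one hydrogen, and C8 carries the chlorine and no hydrogen. The thiocarbonyl compound `[S:9]=[C:7](c1ccco1)c1ccco1` has its sulfur S9 doubly bonded to C7. Each remaining bond of C7 leads to a furan ring, at the ring carbon beside the ring oxygen. Each furan is a five-membered ring of four carbons and one oxygen. On the product side, two bonds are new: C4-C7 joins the methylene end attached to the chlorine-bearing carbon to the thiocarbonyl carbon, and C1-S9 joins the methylene end attached to C5 to sulfur. C7-S9 drops to a single bond. C4-C8 drops to a single bond, and C5-C1 drops to a single bond. C8-C5 rises to a double bond. The product `Cl[C:8]1=[CH:5][CH2:1][S:9][C:7](c2ccco2)(c2ccco2)[CH2:4]1` is a six-membered ring of five carbons and one sulfur, in the order S9, C1, C5, C8, C4, C7. In it, C7 has four single bonds: to S9, to C4 and to one carbon of each furan ring. Both levels are run on one set of geometries, from B3LYP-D3(BJ)/def2-SVP; a reaction energy is the difference between the separate, relaxed molecules of the two sides; the comparison is of electronic energies in the gas phase. At B3LYP-D3(BJ)/def2-SVP this step's reaction energy is -29.4 kcal/mol; at ωB97M-V/def2-TZVP it is -36.9 kcal/mol; that is a shift of -7.5 kcal/mol. Within the class, over 160 counted steps, the median shift is -3.8 kcal/mol, with eight of ten between -5.9 kcal/mol and -1.6 kcal/mol; this step is among those counted and lies under that span. For a further step of this class, its reaction energy at B3LYP-D3(BJ)/def2-SVP less 3.8 kcal/mol stands for the one at ωB97M-V/def2-TZVP, allowing 2.2 kcal/mol, that span's farthest reach from its median; the margin is on the shift between the two levels alone, not on how accurate either level is; in this class the margin exceeds half of the median shift (2.2 kcal/mol against 3.8 kcal/mol): eight of ten counted steps shift the same way, by anything from -5.9 kcal/mol to -1.6 kcal/mol, so the rule gives the direction rather than the size. On this step: -29.4 kcal/mol less 3.8 kcal/mol gives -33.2 kcal/mol, against -36.9 kcal/mol at ωB97M-V/def2-TZVP; the difference, 3.7 kcal/mol, is outside the margin; if the 3.8 kcal/mol is left out, the gap comes to 7.5 kcal/mol.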